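On seeing this drawing, the forecaster pictured the pyridone as a bridge between two sites of the substrate: `C(C)(=O)OCC1=C([C@@](OC)([NH2+:5]CCC)[O-:2])N2[C@@H]([C@@H](C2=O)NC(=O)Cc2cccs2)SC1=O.c1ccc[c:1](=[O:9])[nH:8]1>>[OH:2][C@@](C1=C(COC(=O)C)C(=O)S[C@H]2N1C([C@H]2NC(=O)Cc1sccc1)=O)([NH:5]CCC)OC.[OH:9][c:1]1cccc[n:8]1`. The change drawn is a proton relay through 2-pyridone which converts a zwitterionic tetrahedral adduct into the neutral form.

What can be read off the structures? In the substrate N5 bears H5 and a positive charge, and O2 bears a negative charge. In the pyridone N8 bears H8, and O9 stands on C1. As drawn, O2-H8 and H5-O9 form, while N5-H5 and N8-H8 break. Two things have to be known: how high the barrier is, and where H8 stands at the saddle point.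

What could be argued before any number? The forecaster reasoned that the well holding the charge-separated substrate was shallow. It concluded that the electronic barrier should be set by that shallow well. It expected the loss of zero-point energy in the stretching modes to bring the barrier down further. The forecaster judged that the free-energy correction for the tighter arrangement would not undo that.

For the geometry, the argument would have to begin with the two protons. The forecaster reasoned that H5 could not shift comfortably to the neutral O9 until the ring had gained anionic character. It expected the transfer of H8 to O2 to come ahead of that. It pictured the saddle point around that transfer, with H8 near the midpoint between N8 and O2.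

The answers have to come from a calculation. Both geometries and energies were computed with a neural network potential named OrbMol v2. Gas-phase free energy (298 K, 1 atm, Grimme's treatment of low modes) is meant, measured from the starting minimum; in that minimum the molecules lie together as one complex.

What does the step give up overall? The calculation returns a reaction energy that comes to -2.8 kcal/mol from start to end of the path, with the products together as one complex. And the height? The computed answer is a barrier of 1.3 kcal/mol; the blind guess of 3.0 kcal/mol for the barrier proved 1.7 kcal/mol too high. Just one starting conformer and arrangement of the partners was followed.

Which distances describe H5? The structures have N5-H5 at 1.05 Å at the path's start and N5-H5 measuring 1.12 Å in the transition structure. At O9 they show H5-O9 of length 1.43 Å at the saddle and H5-O9 measuring 1.00 Å at the path's product end.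

How far has each bond changed? The Wiberg bond orders come from GFN2-xTB. For H5 they come to an N5-H5 bond order of 0.65 in the transition state and an H5-O9 bond order of 0.24. In the pyridone, O9-C1 shows an O9-C1 bond order of 1.37.

Now H8, the proton at the centre of the question. The pyridone has N8-H8 measuring 1.05 Å at the reactant end of the path. Next comes N8-H8 measuring 1.35 Å at the saddle; the guess of 1.24 Å for N8-H8 was 0.11 Å too short. That bond carries an N8-H8 bond order of 0.36, and its partner carries an O2-H8 bond order of 0.51.

What remains is the distance at O2. The product shows O2-H8 at 0.99 Å at the path's end. Next to that stands O2-H8 measuring 1.15 Å at the saddle; the forecast of 1.26 Å for O2-H8 turned out 0.11 Å too long. The potential approximates ωB97M-V/def2-TZVPD. To agree with DFT on steps of this kind, the energy of the saddle point was lowered by three tenths of a kcal/mol. The drawing leaves out a hydrogen bond from a hydrogen on nitrogen of the substrate to a carbonyl oxygen of the substrate, present at all three points.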